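The forecaster could see the drawn structures and the list of bonds that change; it could see no calculated number. The step as drawn is `C1CCCC(N(C(=S)N(C)CC[C@H](Oc2ccc(cc2)C(F)(F)F)c2ccccc2)[C:4](=[O:5])[O:9][C:2]([CH3:1])(C)C)C1>>c1([C@@H](Oc2ccc(C(F)(F)F)cc2)CCN(C)C(N(C2CCCCC2)[C:4]([OH:5])=[O:9])=S)ccccc1.[C:2](C)(=[CH2:1])C`. The drawing shows a loss of isobutene from a tert-butyl carbamate.

On the left, C4 carries the carbonyl oxygen O5, the oxygen O9 and a nitrogen. O9 is bonded to C2, the central carbon of the tert-butyl group, and C1 is one of the three methyl carbons on C2. The nitrogen on C4 also bears a cyclohexyl ring and a thiocarbonyl group, and the thiocarbonyl carbon is joined to a second nitrogen. That second nitrogen holds a methyl group and a chain to a stereocentre with a phenyl ring and an aryloxy group, and this part of the molecule is drawn the same on both sides. On the right stand a carbamic acid and isobutene. O5-H1 forms, while O9-C2 and C1-H1 break. C4-O5 falls to a single bond, and C4-O9 and C2-C1 each rise to a double bond.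

The forecaster pictured O5 pulling H1 from C1 with O9-C2 breaking in the same step. The forecaster reasoned that the gas phase would stabilise no charged intermediate. It reasoned that the tertiary carbon C2 would stabilise cationic character very well. The nitrogen on C4 should donate into the carbonyl and make O5 a reasonably basic acceptor. The thiocarbonyl group on that nitrogen should withdraw electron density and make the carbamate a better leaving group. The forecaster judged that these effects should lower the barrier, while the gas phase would offer no stabilisation of a polar transition state. It expected O9-C2 to be stretched strongly beyond its normal length. It expected C1-H1 to be stretched only moderately, with the proton closer to carbon than to O5, since it judged proton transfer to be less advanced than heterolysis.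

The neural network potential OrbMol v2 produced energies and coordinates. The potential was built to copy ωB97M-V/def2-TZVPD. A small network taught on like steps at the potential's target DFT level corrected the electronic energies. Throughout, the zero is the starting minimum, in gas-phase electronic energy.

For this step the calculation yields a barrier that comes to 38.9 kcal/mol. The blind forecast of 38.0 kcal/mol for the barrier turned out 0.9 kcal/mol too low. The balance of the step is an energy of reaction of 9.3 kcal/mol between the path's two minima, with the products still together as one complex. One starting conformer stands behind the barrier.

Now the bonds. Wiberg bond orders are those of GFN2-xTB. The two bonds to H1 appear as O5-H1 with a bond order of 0.25 at the saddle and C1-H1 with a bond order of 0.56. The bond between O9 and the tert-butyl group stands as O9-C2 with a bond order of 0.18. Around C4 and in the methyl group the saddle point holds C4-O5 with a bond order of 1.37, C4-O9 with a bond order of 1.43 and C2-C1 with a bond order of 1.35.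

The new bond to hydrogen appears in the optimised structures as O5-H1 measuring 1.44 Å in the transition structure and O5-H1 measuring 0.98 Å at the product end. The bond to the tert-butyl group appears as O9-C2 measuring 1.48 Å at the reactant end of the path and O9-C2 measuring 2.23 Å in the transition state. The guess of 2.30 Å for O9-C2 came out 0.07 Å too long. For the carbon-hydrogen bond on C1, the computed lengths are C1-H1 measuring 1.09 Å at the path's reactant end and C1-H1 measuring 1.23 Å in the transition state. The guess of 1.27 Å for C1-H1 was 0.04 Å too long. Electronic energies contain no zero-point energy, while a hydrogen moves in this step.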